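`CC(C)c1cc(C(=O)c2c(Cl)cc(N(C[CH:8]=[CH2:7])C(=O)c3noc(=O)[nH]3)[c:5]c2Cl)nn(C)c1=O`

The bonds at issue in this case are C7-C5 and C7-C8, in the reaction as drawn: `CC(C)c1cc(C(=O)c2c(Cl)cc(N(C[CH:8]=[CH2:7])C(=O)c3noc(=O)[nH]3)[c:5]c2Cl)nn(C)c1=O>>CC(C)c1cc(C(=O)c2c(Cl)cc3[c:5](c2Cl)[CH2:7][CH:8]CN3C(=O)c2noc(=O)[nH]2)nn(C)c1=O`. C7-C5 forms. C7-C8 becomes a single bond, and the drawing marks no bond as broken. As drawn, the step is a six-membered ring closure by an aryl radical on an allyl group. On the radical side, C5 is a carbon of the benzene ring that bears no hydrogen; its two ring neighbours are a carbon bearing chlorine and the carbon bearing the amide nitrogen. On the allyl side, C7 is the terminal methylene carbon and C8 is the inner carbon, joined through a methylene group to that same nitrogen. In the product C7 is bonded to C5, the new ring includes the nitrogen, and the radical centre is C8. The drawing leaves open the quantities that a discussion of this step needs. How far apart are C7 and C5 at the transition state? How far has C7-C8 moved from its length in the reactant? What is the barrier, and what is the energy balance of the step? The drawn double bond comes out as C7-C8 at 1.32 Å in the path's first minimum. The two bonds in question appear as C7-C5 at 2.35 Å at the saddle point and C7-C8 at 1.34 Å in the transition state. The computed geometry of the new ring has C7-C5 at 1.51 Å at the path's end and C7-C8 at 1.48 Å in the path's last minimum. For the energies, barriers count from the reactant-side minimum, in gas-phase electronic energy. The source of the coordinates and energies is the neural network potential OrbMol v2. The step requires a 3.9 kcal/mol barrier. It closes with a reaction energy that comes to -41.3 kcal/mol from one end of the path to the other. A single initial conformer lies behind the barrier. The potential was built to copy ωB97M-V/def2-TZVPD.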